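The starting tetrazole, `C[c:5]1[n:1][n:8][n:4](-c2ccccc2C=O)[n:3]1`, carries a methyl group on C5 and a phenyl ring on N4, and that phenyl ring has an aldehyde group on the carbon next to the one attached to N4. The whole step is drawn as `C[c:5]1[n:1][n:8][n:4](-c2ccccc2C=O)[n:3]1>>C[C:5]#[N+:3][N-:4]c1ccccc1C=O.[N:1]#[N:8]`. Reading the ring round, it holds C5, N1, N8, N4 and N3. Two bonds must break, C5-N1 and N4-N8, and N1 and N8 leave as `N#N`. The piece left behind is `C[C:5]#[N+:3][N-:4]c1ccccc1C=O`, with C5 still carrying its methyl group and a triple bond drawn for C5-N3. N3 now has a formal positive charge and N4 a formal negative charge. The aldehyde group takes no part in the drawn change.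

The step drawn here, read from left to right, is a loss of dinitrogen from a 2,5-disubstituted tetrazole to a nitrile imine.

The saddle point and the minima on both sides were optimised at B3LYP-D3(BJ)/def2-SVP in the gas phase, and every other level here is a single point on those same structures. How high is the barrier to losing dinitrogen? How much does that number depend on the level I read it at? Unless something else is named, an energy here is an electronic energy at B3LYP-D3(BJ)/def2-SVP in the gas phase, and a barrier is counted from the reactant at its lowest located minimum.

Start by keeping the basis set: going from B3LYP-D3(BJ)/def2-SVP to B3LYP/def2-SVP//B3LYP-D3(BJ)/def2-SVP, in electronic energy in the gas phase, moves the barrier, counted from the reactant at its lowest located minimum, by 0.3 kcal/mol, which counts as about the same. Next, the basis set changes: going from B3LYP-D3(BJ)/def2-SVP to B3LYP-D3(BJ)/def2-TZVP//B3LYP-D3(BJ)/def2-SVP, in electronic energy in the gas phase, lowers the barrier, counted from the reactant at its lowest located minimum, by 3.1 kcal/mol. Now comes another functional, with the first of two basis sets: going from B3LYP-D3(BJ)/def2-SVP to ωB97X-D/6-311+G(d,p)//B3LYP-D3(BJ)/def2-SVP, in electronic energy in the gas phase, raises the barrier, counted from the reactant at its lowest located minimum, by 8.2 kcal/mol. With the second of them, going from B3LYP-D3(BJ)/def2-SVP to ωB97X-D/def2-TZVP//B3LYP-D3(BJ)/def2-SVP, in electronic energy in the gas phase, raises the barrier, counted from the reactant at its lowest located minimum, by 8.6 kcal/mol.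

What, then, are the barriers themselves? Level by level, the barrier in electronic energy above the reactant at its lowest located minimum in the gas phase, always with the saddle point and the minima on both sides as optimised at B3LYP-D3(BJ)/def2-SVP, comes to 37.5 kcal/mol at B3LYP-D3(BJ)/def2-SVP, 37.8 kcal/mol at B3LYP/def2-SVP, 34.4 kcal/mol at B3LYP-D3(BJ)/def2-TZVP, 45.8 kcal/mol at ωB97X-D/6-311+G(d,p) and 46.2 kcal/mol at ωB97X-D/def2-TZVP.

That leaves the two ends of the step, the tetrazole on one side and the two products on the other. What energy separates them at each of these levels? The calculation starts from a reaction energy of 16.2 kcal/mol in electronic energy between the separate, relaxed molecules of the two sides at B3LYP-D3(BJ)/def2-SVP in the gas phase. Beside it stands a reaction energy of 11.9 kcal/mol in electronic energy between the separate, relaxed molecules of the two sides at B3LYP/def2-SVP//B3LYP-D3(BJ)/def2-SVP in the gas phase. With the basis set changed, there is a reaction energy of 10.3 kcal/mol in electronic energy between the separate, relaxed molecules of the two sides at B3LYP-D3(BJ)/def2-TZVP//B3LYP-D3(BJ)/def2-SVP in the gas phase. The other functional brings a reaction energy of 18.4 kcal/mol in electronic energy between the separate, relaxed molecules of the two sides at ωB97X-D/6-311+G(d,p)//B3LYP-D3(BJ)/def2-SVP in the gas phase. The last entry is a reaction energy of 16.9 kcal/mol in electronic energy between the separate, relaxed molecules of the two sides at ωB97X-D/def2-TZVP//B3LYP-D3(BJ)/def2-SVP in the gas phase.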